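`C/[C:5](O)=[CH:3]\[CH:4]=[O:9].C=[CH2:2]`

I start from the bonds: C5-C2 has to form, O9-H2 has to form and C2-H2 has to break, in `C/[C:5](O)=[CH:3]\[CH:4]=[O:9].C=[CH2:2]>>C=[CH:2][C:5](C)(O)/[CH:3]=[CH:4]\[OH:9]`. Now the partners. In `C/[C:5](O)=[CH:3]\[CH:4]=[O:9]`, C5 carries a methyl group and a hydroxyl group and is double-bonded to C3. C3 is joined to C4, and C4 is double-bonded to O9. In `C=[CH2:2]`, C2 is a carbon of the double bond and carries H2. So H2 has to travel from C2 to O9, and C2 has to attach to C5.

The chain between C5 and O9 has to answer. C5-C3 drops to a single bond. C3-C4 rises to a double bond. C4-O9 drops to a single bond. I check this against `C=[CH:2][C:5](C)(O)/[CH:3]=[CH:4]\[OH:9]`: C5 now holds the methyl group, the hydroxyl group, C3 and C2, and O9 holds the former H2. The methyl group and the hydroxyl group stay on C5 throughout the drawing. At the transition state the reacting atoms form a ring of six atoms: C5, C3, C4, O9, H2 and C2. I hold that ring in mind and walk the path.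

I need two conventions before any height. What follows is electronic energy at B3LYP-D3(BJ)/def2-SVP in the gas phase wherever nothing else is named, with each barrier counted from the complex of the two partners. Also, by bond order is meant the Wiberg bond order in the IAO basis.

I fix on C2, C5 and O9 and take a point of the path. In the calculation, at 24% of the stretch of the path in which the bonds change the electronic energy at B3LYP-D3(BJ)/def2-SVP in the gas phase is 23.8 kcal/mol above the complex of the two partners, with C5-C2 at 2.35 Å (bond order 0.10), O9-H2 at 1.67 Å (0.08), C2-H2 at 1.09 Å (0.85).

Now the top. Where does the transition state lie? The transition state lies at 58% of the stretch of the path in which the bonds change, and judged by how far the bond changes have come, the transition state is central. How high is it? The calculation gives a barrier of 42.5 kcal/mol in electronic energy above the complex of the two partners at B3LYP-D3(BJ)/def2-SVP in the gas phase. Beside that stands a barrier of 46.4 kcal/mol in electronic energy above the complex of the two partners at ωB97M-V/def2-TZVP//B3LYP-D3(BJ)/def2-SVP in the gas phase.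

I turn to the three bonds C5-C2, O9-H2 and C2-H2. Do they change together or one after the other? Along the path the bonds change in one stage, and at the transition state, C2-H2 and C5-C2 are about equally far along. I pair the two bonds of H2 as well: C2-H2 and O9-H2 are about equally far along at the transition state. Where does each bond reach its midpoint? C5-C2 is half changed at 60% of the stretch of the path in which the bonds change. O9-H2 is half changed at 60% of that stretch. C2-H2 is half changed at 59% of that stretch.

I move on along the path to H2 and its neighbours O9 and C2. In the computed path, at 74% of the stretch of the path in which the bonds change the electronic energy at B3LYP-D3(BJ)/def2-SVP in the gas phase is 30.7 kcal/mol above the complex of the two partners, with C5-C2 at 1.91 Å (bond order 0.73), O9-H2 at 1.00 Å (0.71), C2-H2 at 1.65 Å (0.14). At 74% of that stretch the path is not yet at its end: the energy there lies 32.3 kcal/mol above the minimum at the product end of the path. For the whole step I have a -1.6 kcal/mol reaction energy in electronic energy between the minima at the two ends of the path at B3LYP-D3(BJ)/def2-SVP in the gas phase.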